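The ring of atoms in which the bonds change can be read from the reaction as drawn: `CC[c:8]1o[cH:3][cH:1][cH:6]1.COC(=O)C[CH:2]=[O:5]>>CC[C@:8]12O[C@H:3]([CH:1]=[CH:6]1)[C@@H:2](CC(=O)OC)[O:5]2`. The step drawn here, read from left to right, is a hetero-Diels-Alder reaction of a diene with a heterodienophile. Six reacting atoms make up that ring: C3, C1, C6 and C8 of the furan, then O5 and C2 of the carbonyl group. The transition state is exo. C3 and C8 are the two ring carbons bonded to the ring oxygen; C8 carries the ethyl group, and C2 carries the side chain with the ester group. C3-C2 forms and C8-O5 forms. C2-O5, C1-C3 and C6-C8 drop to single bonds, and C1-C6 rises to a double bond. In the product the ring oxygen bridges C3 and C8.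

What has to be known before anyone quotes a barrier for this step? How high does the saddle point stand? From which starting point is that height counted? Does the figure stay put when the method changes?

The convention comes before any number: what follows is electronic energy at ωB97M-V/def2-TZVP on geometries from B3LYP-D3(BJ)/def2-SVP in the gas phase, with each barrier counted from the separated molecules, wherever nothing else is named. On that footing, the step has a 19.6 kcal/mol barrier in electronic energy above the separated molecules at ωB97M-V/def2-TZVP//B3LYP-D3(BJ)/def2-SVP in the gas phase.

The two molecules can also meet in a complex, and that minimum is a second starting point. Counted from there, the same saddle point carries a 25.1 kcal/mol barrier in electronic energy above the complex of the two partners at ωB97M-V/def2-TZVP//B3LYP-D3(BJ)/def2-SVP in the gas phase. How far apart do the two zeros lie on the level that supplied the geometries? Counted from the complex of the two partners the barrier in electronic energy at B3LYP-D3(BJ)/def2-SVP in the gas phase is 8.7 kcal/mol higher than counted from the separated molecules. One caution: in a basis of this size each partner borrows the other's basis functions once the two are close, which lowers the complex and the transition state by a few kcal/mol against the separated molecules (basis-set superposition).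

The sceptic's next question concerns the method, with the structures held fixed. What does each method make of them? Level after level on the same structures (the saddle point and the minima on both sides, from B3LYP-D3(BJ)/def2-SVP), the barrier in electronic energy above the separated molecules in the gas phase reads 17.6 kcal/mol at B3LYP-D3(BJ)/def2-SVP, 21.6 kcal/mol at B3LYP-D3(BJ)/def2-TZVP, 17.1 kcal/mol at M06-2X/6-31G(d), 14.1 kcal/mol at PBE0-D3(BJ)/def2-SVP and 19.6 kcal/mol at ωB97M-V/def2-TZVP. Each of these can then be set against the level of the geometries. Staying with the same functional, going from B3LYP-D3(BJ)/def2-SVP to B3LYP-D3(BJ)/def2-TZVP//B3LYP-D3(BJ)/def2-SVP, in electronic energy in the gas phase, raises the barrier, counted from the separated molecules, by 4.0 kcal/mol. Against the same reference, going from B3LYP-D3(BJ)/def2-SVP to M06-2X/6-31G(d)//B3LYP-D3(BJ)/def2-SVP, in electronic energy in the gas phase, moves the barrier, counted from the separated molecules, by 0.5 kcal/mol: the two values count as about the same. For the remaining comparison, going from B3LYP-D3(BJ)/def2-SVP to PBE0-D3(BJ)/def2-SVP//B3LYP-D3(BJ)/def2-SVP, in electronic energy in the gas phase, lowers the barrier, counted from the separated molecules, by 3.5 kcal/mol.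

One question is left: what happens to the barrier once a continuum surrounds the molecules? One treatment makes the start: going from the gas phase to a conductor-like polarizable continuum model of acetonitrile at B3LYP-D3(BJ)/def2-SVP, in electronic energy, raises the barrier, counted from the separated molecules, by 1.1 kcal/mol. A second treatment of the same medium comes next: going from the gas phase to the SMD (solvation model based on density) continuum model of acetonitrile at B3LYP-D3(BJ)/def2-SVP, in electronic energy, raises the barrier, counted from the separated molecules, by 1.5 kcal/mol. Then the other medium, one treatment at a time: going from the gas phase to a conductor-like polarizable continuum model of toluene at B3LYP-D3(BJ)/def2-SVP, in electronic energy, moves the barrier, counted from the separated molecules, by 0.6 kcal/mol: the two values count as about the same. Finally, going from the gas phase to the SMD (solvation model based on density) continuum model of toluene at B3LYP-D3(BJ)/def2-SVP, in electronic energy, raises the barrier, counted from the separated molecules, by 1.1 kcal/mol.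

Where does the step lead? The path ends with a 9.0 kcal/mol reaction energy in electronic energy between the minima at the two ends of the path at B3LYP-D3(BJ)/def2-SVP in the gas phase. The same path carries a 1.5 kcal/mol reaction energy in electronic energy between the minima at the two ends of the path at ωB97M-V/def2-TZVP//B3LYP-D3(BJ)/def2-SVP in the gas phase.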